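Notes for later, starting from the drawing. One starting molecule is `C/[N:3]=[N+:9](\C)[N-:1]C(=O)C(F)F`, a chain of three nitrogens. N3 carries a methyl group and is double-bonded to N9. N9 carries the second methyl group and the formal positive charge. N1, at the other end, carries the formal negative charge and the difluoroacetyl group. The other molecule is `Cl[C:2]#[CH:5]`, a triple bond with chlorine on C2 and hydrogen on C5.

The two ends of the nitrogen chain can add across the triple bond, and a five-membered ring closes with N9 between N3 and N1. The drawn product has no formal charges, each ring nitrogen keeps its substituent, and the ring double bond lies between C2 and C5. The two ends can line up with the two carbons in two ways, and that is the whole fork.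

Path 1 is `C/[N:3]=[N+:9](\C)[N-:1]C(=O)C(F)F.Cl[C:2]#[CH:5]>>C[N:3]1[N:9](C)[N:1](C(=O)C(F)F)[C:2](Cl)=[CH:5]1`. Here N3-C5 forms and N1-C2 forms, and the drawn ring has the chlorine-bearing carbon next to the acylated nitrogen.

Path 2 is `C/[N:3]=[N+:9](\C)[N-:1]C(=O)C(F)F.Cl[C:2]#[CH:5]>>C[N:3]1[N:9](C)[N:1](C(=O)C(F)F)[CH:5]=[C:2]1Cl`. Here N3-C2 forms and N1-C5 forms, and the drawn ring has the chlorine-bearing carbon next to N3 with its methyl group.

On either path N3-N9 drops to a single bond.

The forecaster reasoned that the acyl group would pull the lone pair of N1 into the carbonyl. It judged that N1 would be the heavily substituted terminus and N3 the compact one. The forecaster judged that C5 would carry the larger frontier coefficients and would be the less encumbered carbon. It argued that pairing N1 with C5 would keep the carbonyl and the chlorine off adjacent ring positions. Path 1 would force the acyl group and the chlorine into the same corner of the transition structure. The forecaster expected that path 2 would have the lower barrier. It reasoned that the small alkyne and the weak electronic asymmetry of chlorine would limit the gap between the paths.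

Barriers are counted from the separated molecules; unless something else is named they are given in electronic energy, in the gas phase, at ωB97M-V/def2-TZVP//B3LYP-D3(BJ)/def2-SVP. The blind forecast that path 2 would have the lower barrier holds: the barrier in electronic energy above the separated molecules at ωB97M-V/def2-TZVP//B3LYP-D3(BJ)/def2-SVP in the gas phase on path 1, 13.6 kcal/mol, is higher than that on path 2, 12.1 kcal/mol. On the size of the separation, the blind forecast of 2.0 kcal/mol for the gap by which path 2 would lie below the other, both barriers taken in electronic energy above the separated molecules at ωB97M-V/def2-TZVP//B3LYP-D3(BJ)/def2-SVP in the gas phase, came out 0.5 kcal/mol too large, which counts as a hit.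

Set side by side, the barrier in electronic energy above the separated molecules at ωB97M-V/def2-TZVP//B3LYP-D3(BJ)/def2-SVP in the gas phase of path 1 lies 1.5 kcal/mol above that of path 2. Path 2 is favoured over path 1, of the paths computed.

Now the transition states themselves, and how far the new bonds have come in each. The bond orders are of Wiberg's kind, in the IAO basis and the charges are IAO charges, at B3LYP-D3(BJ)/def2-SVP. On each path the reacting atoms form a ring of five atoms. The transition state is early in both paths.

Take the first path. N3-C5 has covered 30% of the way to its product bond order at the transition state of path 1, and N1-C2 has covered 25% of the way to its product bond order.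

Then the second path. N3-C2 has covered 29% of the way to its product bond order at the transition state of path 2, and N1-C5 has covered 29% of the way to its product bond order. N1-C5 and N3-C2 are about equally far along at the transition state of path 2.

What about the charges, starting with the two nitrogen ends? The two paths are about the same in the charge on N3 and the charge on N1, all at the transition state.

The alkyne carbons are the next place to look. The transition state of the first path has -0.23 e on C5 at the transition state of path 1 and -0.09 e on C2. The transition state of the second path has -0.20 e on C5 at the transition state of path 2 and -0.12 e on C2.

Now the two ring products. The reaction energy in electronic energy between the separate, relaxed molecules of the two sides at ωB97M-V/def2-TZVP//B3LYP-D3(BJ)/def2-SVP in the gas phase on path 2, -66.4 kcal/mol, is lower than that on path 1, -63.7 kcal/mol.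

One more look at the barriers, for the record: the barrier in electronic energy above the separated molecules at B3LYP-D3(BJ)/def2-SVP in the gas phase on path 2, 5.6 kcal/mol, is lower than that on path 1, 7.7 kcal/mol.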